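Notes to self on this fragmentation, starting from the drawing. The reactant is `C[C:1](=[CH2:4])[CH:7](N)[C:3](N)=[CH2:5]`. C1 carries a methyl group and is double-bonded to the methylene end C4. C7 sits between C1 and C3 and carries an amino group. C3 carries a second amino group and is double-bonded to C5, and H5 is one of the hydrogens on C5. The chain C4, C1, C7, C3, C5, H5 therefore counts six atoms, and these make up the ring of six atoms at the transition state.

The bookkeeping of bonds comes next. C4-H5 forms. H5-C5 breaks. C7-C3 breaks, which cuts the molecule into two products, `C[C:1]([CH3:4])=[CH:7]N` and `[CH:5]#[C:3]N`. C1-C7 rises to a double bond. C4-C1 drops to a single bond. C3-C5 goes from double to triple as drawn. Both carbons of C7-C3 bear an amino group, which is worth remembering for the argument below.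

Here is what a forecaster who saw only the structures made of this. The forecaster reasoned that the six atoms would pass through one cyclic transition state with no intermediate, so the path should run in a single stage. It reasoned that a carbon-carbon single bond is traded for the second pi bond of an alkyne, so the step should cost energy and the transition state should sit late. The forecaster thought that the amino groups at both ends of C7-C3 would make stretching that bond cheap, so C7-C3 was expected to change before H5-C5. For the barrier, the forecaster assumed that the two amino groups would take something off the value of an unsubstituted system of this kind.

Now along the computed path. Conventions before anything else: bond orders are Wiberg bond orders in the IAO basis, and barriers are counted from the minimum at the reactant end of the path; unless something else is named they are given in electronic energy, in the gas phase, at B3LYP-D3(BJ)/def2-SVP.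

The starting question is where the three bonds to be made or cut stand at the beginning of the stretch. 2% into the stretch of the path in which the bonds change, the electronic energy at B3LYP-D3(BJ)/def2-SVP in the gas phase stands at 20.5 kcal/mol above the minimum at the reactant end of the path; C4-H5 is 2.08 Å long (bond order 0.03), H5-C5 is 1.09 Å long (0.93), C7-C3 is 1.73 Å long (0.86).

Next thing to look at is the hydrogen between its two carbons, and the gap between C7 and C3, at the top of the profile. 59% into that stretch the energy stands at 67.3 kcal/mol; C4-H5 is 1.33 Å long (bond order 0.52), H5-C5 is 1.44 Å long (0.40), C7-C3 is 2.25 Å long (0.31). That is the saddle point itself: the transition state lies at 59% of the stretch of the path in which the bonds change. On the two bonds to the hydrogen, H5-C5 and C4-H5 are about equally far along at the transition state.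

How high is the climb? The path's own level yields a 67.3 kcal/mol barrier in electronic energy above the minimum at the reactant end of the path at B3LYP-D3(BJ)/def2-SVP in the gas phase. A single-point energy on the same geometries comes out as a 73.7 kcal/mol barrier in electronic energy above the minimum at the reactant end of the path at ωB97M-V/def2-TZVP//B3LYP-D3(BJ)/def2-SVP in the gas phase.

Now the scorecard. For the height, the blind forecast of 50.0 kcal/mol for the barrier in electronic energy above the minimum at the reactant end of the path at B3LYP-D3(BJ)/def2-SVP in the gas phase lies 17.3 kcal/mol under the calculated value. The blind forecast that the path would run in one stage holds: the path runs in one stage. Regarding the place of the saddle point, the forecast that the transition state would be late holds: judged by how far the bond changes have come, the transition state is late. Concerning the sequence of the carbon-carbon cleavage and the hydrogen's departure, the forecast that C7-C3 would change before H5-C5 along the path has the numbers leaning in its favour: they put C7-C3 ahead, though not by enough on every measure for a firm call.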